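I am looking at the step `C(C)([CH:3]=[CH2:7])(C)c1c(c2cc(ccc2[nH]1)C[C@H](O)C(C)(C)OC)/C=c1/c(=O)[nH]c(c(=O)[nH]1)=C.C1CCCC([C:1]#[N+:9][O-:6])C1>>c1(=O)c([nH]c(/c(=C/c2c([nH]c3ccc(cc23)C[C@H](O)C(C)(OC)C)C([C@@H:3]2[O:6][N:9]=[C:1]([CH2:7]2)C2CCCCC2)(C)C)[nH]1)=O)=C`: how high is its barrier, and how long are C7-C1 and C3-O6 in the transition structure?

The forecaster reasoned that a quaternary carbon would cut the vinyl group off from the indole and the conjugated ring system, so the alkene should get no electronic help. The forecaster had the structures, the bonds that change, the method and the questions, and no number.

The reaction is a cycloaddition of a nitrile oxide to a terminal alkene.

Read the drawing with me. In the substrate, C7 is the terminal carbon of the vinyl group and C3 is the inner one, attached to a carbon that bears two methyl groups. In the cyclohexyl nitrile oxide, C1 carries the cyclohexyl ring, N9 is bonded to both C1 and O6, and the formal charges are plus on N9 and minus on O6. C7-C1 forms, C3-O6 forms, C7-C3 becomes a single bond, and C1-N9 becomes a double bond. The product carries a new five-membered ring that holds one nitrogen and one oxygen.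

Now to the height of the barrier. The forecaster reasoned that the nitrile oxide would have to bend and the alkene would have to pyramidalize, and that this should cost energy. It reasoned that the methyl-bearing carbon beside C3 and the nearby indole would hinder the approach of O6, and that this should add to the barrier. The forecaster expected attractions between the large polar substrate and the nitrile oxide to be partly lost at the transition state, and that loss should add to the barrier too.

Your second question concerns the lengths. The forecaster expected C7-C1 to be the shorter of the two new bonds, since the terminal carbon should be open to attack. It expected the hindrance at C3 to stretch C3-O6 further.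

Now we can turn to the calculation. Energies are gas-phase electronic energy, counted from the complex of the two partners. Energies and coordinates were taken from OrbMol v2 (a neural network potential). The potential imitates ωB97M-V with def2-TZVPD. Geometries and energies both carry a correction from a small network taught on like steps at the potential's target DFT level.

Here the calculation gives a 25.8 kcal/mol barrier. The blind forecast of 17.0 kcal/mol for the barrier lies 8.8 kcal/mol under the calculated value. The barrier is counted from one arrangement and conformer of the partners, and a lower one may exist.

The same computation gives an energy change of -36.0 kcal/mol between the minima at either end.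

Next come the bonds. Bond orders (Wiberg) and charges stem from GFN2-xTB. Among the reactants' own bonds, the saddle point has C7-C3 with a bond order of 1.70 in the transition state, C1-N9 with a bond order of 2.12 and N9-O6 with a bond order of 1.33.

As a reference for the two new bonds, the computation yields C7-C1 measuring 1.50 Å at the path's end and C3-O6 at 1.45 Å at the product end of the path.

For the carbon-carbon bond, the saddle point shows C7-C1 with a bond order of 0.27 at the transition state and C7-C1 at 2.16 Å at the saddle. The guess of 2.23 Å for C7-C1 is 0.07 Å longer than the calculated value.

The carbon-oxygen bond appears there as C3-O6 with a bond order of 0.17 and C3-O6 at 2.36 Å in the transition state. The guess of 2.43 Å for C3-O6 is 0.07 Å longer than the calculated value. Not drawn is a hydrogen bond at all three points, from a hydrogen on nitrogen to O6.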